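A: The groups around the reacting atoms can be read off the drawing: `C[C@]1(C(F)(F)F)C[C@@H:5]2[N:9]=[N:3][C@H:1]1[CH:6]=[N:4]2>>C[C@]1(C(F)(F)F)C[CH:5]=[N:4][CH:6]=[CH:1]1.[N:3]#[N:9]`. C1 carries one hydrogen and stands next to the quaternary carbon with the methyl and trifluoromethyl groups. C5 also carries one hydrogen, and it stands next to a methylene.

B: And what links those two carbons?

A: A nitrogen-nitrogen double bond bridges them. On the other side, C1 is joined to C6, C6 has a double bond to N4, and N4 closes back on C5.

B: Which bonds change?

A: C1-N3 and N9-C5 break, and the bridge leaves as dinitrogen. C1-C6 rises to a double bond, C5-N4 rises to a double bond, and N4-C6 drops to a single bond. The product keeps a six-membered ring, with both groups still on its quaternary carbon.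

B: What kind of step is it?

A: As drawn, from left to right, this step is a retro-Diels-Alder loss of dinitrogen from the bicyclic adduct of an azine and an alkene.

B: What would one expect from the structures alone?

A: The forecaster pictured both carbon-nitrogen bonds breaking in one concerted event. The forecaster reasoned that the new triple bond, the opened bicycle and the conjugation in the product would make the step release energy. It expected a barrier like that of a bicyclic azo compound whose product ring gains no special push. It judged the methyl and trifluoromethyl groups to be spectators.

B: On what footing do we compare?

A: Energies are given in electronic energy at ωB97M-V/def2-TZVP//B3LYP-D3(BJ)/def2-SVP in the gas phase, unless something else is named, and a barrier is counted from the reactant at its lowest located minimum.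

B: How high is the climb, then?

A: The calculation arrives at a barrier of 11.0 kcal/mol in electronic energy above the reactant at its lowest located minimum at ωB97M-V/def2-TZVP//B3LYP-D3(BJ)/def2-SVP in the gas phase. As to the height of that climb, the blind forecast of 30.0 kcal/mol for the barrier in electronic energy above the reactant at its lowest located minimum at ωB97M-V/def2-TZVP//B3LYP-D3(BJ)/def2-SVP in the gas phase was 19.0 kcal/mol too high.

B: And with zero-point energy?

A: That kind of energy brings a barrier of 9.0 kcal/mol in electronic energy with zero-point energy above the reactant at its lowest located minimum at ωB97M-V/def2-TZVP//B3LYP-D3(BJ)/def2-SVP in the gas phase. Next comes a barrier of 9.3 kcal/mol in enthalpy above the reactant at its lowest located minimum at ωB97M-V/def2-TZVP//B3LYP-D3(BJ)/def2-SVP in the gas phase.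

B: What is the free energy of activation?

A: It is the difference in Gibbs free energy between the saddle point and the reactant, the quantity that enters a rate. The harmonic treatment yields a barrier of 8.8 kcal/mol in free energy (harmonic, 1 atm) above the reactant at its lowest located minimum at ωB97M-V/def2-TZVP//B3LYP-D3(BJ)/def2-SVP in the gas phase.

B: And the low modes?

A: Their treatment yields a barrier of 8.8 kcal/mol in free energy (low modes after Grimme, 1 atm) above the reactant at its lowest located minimum at ωB97M-V/def2-TZVP//B3LYP-D3(BJ)/def2-SVP in the gas phase.

B: What about the standard state?

A: The harmonic figure becomes a barrier of 8.8 kcal/mol in free energy (harmonic, 1 M) above the reactant at its lowest located minimum at ωB97M-V/def2-TZVP//B3LYP-D3(BJ)/def2-SVP in the gas phase. The low-mode figure becomes a barrier of 8.8 kcal/mol in free energy (low modes after Grimme, 1 M) above the reactant at its lowest located minimum at ωB97M-V/def2-TZVP//B3LYP-D3(BJ)/def2-SVP in the gas phase.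

B: Now keep the geometries and vary the functional.

A: On the geometries optimised at B3LYP-D3(BJ)/def2-SVP, the saddle point's and those of the minima on both sides, the barrier in electronic energy above the reactant at its lowest located minimum in the gas phase comes to 7.7 kcal/mol at B3LYP-D3(BJ)/def2-SVP, 11.4 kcal/mol at PBE0-D3(BJ)/def2-SVP, 11.3 kcal/mol at ωB97X-D/def2-TZVP and 11.0 kcal/mol at ωB97M-V/def2-TZVP.

B: Measured against the geometry's own level?

A: Going from B3LYP-D3(BJ)/def2-SVP to PBE0-D3(BJ)/def2-SVP//B3LYP-D3(BJ)/def2-SVP, in electronic energy in the gas phase, raises the barrier, counted from the reactant at its lowest located minimum, by 3.7 kcal/mol. Likewise, going from B3LYP-D3(BJ)/def2-SVP to ωB97X-D/def2-TZVP//B3LYP-D3(BJ)/def2-SVP, in electronic energy in the gas phase, raises the barrier, counted from the reactant at its lowest located minimum, by 3.6 kcal/mol.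

B: Where does the step lead?

A: The path ends with a reaction energy in electronic energy between the minima at the two ends of the path at ωB97M-V/def2-TZVP//B3LYP-D3(BJ)/def2-SVP in the gas phase that comes to -36.3 kcal/mol. The same path has a reaction energy in electronic energy between the minima at the two ends of the path at B3LYP-D3(BJ)/def2-SVP in the gas phase that comes to -33.8 kcal/mol. The calculation has a reaction energy in electronic energy between the separate, relaxed molecules of the two sides at ωB97M-V/def2-TZVP//B3LYP-D3(BJ)/def2-SVP in the gas phase that comes to -35.7 kcal/mol. The blind forecast of -42.0 kcal/mol for the reaction energy in electronic energy between the separate, relaxed molecules of the two sides at ωB97M-V/def2-TZVP//B3LYP-D3(BJ)/def2-SVP in the gas phase was 6.3 kcal/mol too low.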